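On seeing `CNN(N)COC` and `CNCN(N)OC` side by side, the forecaster thought of an exchange of two groups across one bond that stays in place. In the labelled reaction `C[O:6][CH2:4][N:2](N)[NH:9]C>>C[O:6][N:2](N)[CH2:4][NH:9]C`, the methoxy oxygen O6 sits on the methylene carbon C4, and the methylamino nitrogen N9 sits on N2, which also bears an amino group. In the product the two groups have changed places. C4-O6 breaks and N2-N9 breaks, while C4-N9 forms and N2-O6 forms. The reacting atoms C4, O6, N2 and N9 make up a ring of four atoms at the transition state.

The forecaster reasoned that both migrating groups would have to bridge the same bond at once. It reasoned that the two old bonds should be disturbed before the new ones give much back. The forecaster argued that a saturated oxygen or nitrogen would find no compensation in a bridging position for two sigma bonds given up at once. The lone pairs on O6 and N9 were thought to help as weak bridging donors, and the amino and methyl groups were expected to take only a small amount off the barrier. From this the forecaster concluded that the barrier should exceed that of an ordinary single shift, and it guessed a value on that footing. The forecaster judged the trade of bonds to be close to even in energy, so it expected a transition state in the middle of the path. For that geometry the forecaster pictured the forming C4-N9 bond as stretched, and it expected the breaking C4-O6 bond to be somewhat shorter, since oxygen was thought to be the smaller atom with the shorter starting bond.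

The geometry comes before the energy. The bond from carbon to oxygen begins with a C4-O6 distance of 1.39 Å at the reactant end of the path, and the optimised saddle point has a C4-O6 distance of 1.90 Å at the transition state. The forecast of 1.95 Å for C4-O6 is 0.05 Å longer than the calculated value and counts as a hit. The new bond from carbon to nitrogen shows a C4-N9 distance of 1.81 Å, on the way to a C4-N9 distance of 1.43 Å at the product end of the path. For this contact, the blind forecast of 2.05 Å for C4-N9 at the transition state is 0.24 Å longer than the calculated value. The guess that C4-O6 would be shorter than C4-N9 at the transition state does not hold. The other two bonds of the ring are those at N2. The saddle point has an N2-N9 distance of 2.09 Å and an N2-O6 distance of 2.34 Å. The vibration that carries the molecule across the saddle point has a single imaginary frequency of 819i cm-1; in it, C4-O6 makes up 49% of the stretching of the four forming and breaking bonds in the imaginary mode, and C4-N9 makes up 46% of the stretching of the four forming and breaking bonds in the imaginary mode.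

How far has each bond come at this point? For what follows, the charges are IAO charges and the bond orders are of Wiberg's kind, in the IAO basis, at B3LYP-D3(BJ)/def2-SVP. Of the breaking pair, N2-N9 stands at 68% of its change in bond order at the transition state, and C4-O6 stands at 64% of its change in bond order. Of the forming pair, C4-N9 stands at 48% of its change in bond order, whereas N2-O6 stands at 7% of its change in bond order. Over the whole ring, the four forming and breaking bonds have made 47% of their change in bond order on average. The same analysis yields a synchronicity of 0.72 at the transition state. Regarding the place of the saddle point on the path, the blind forecast that the transition state would be central holds: the transition state is central.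

The oxygen in transit can be followed by its charge. O6 carries -0.37 e on O6 at the reactant end of the path and -0.59 e on O6 at the transition state.

What remains is the height of the saddle point. As a convention for the energies, the level is ωB97M-V/def2-TZVP//B3LYP-D3(BJ)/def2-SVP in the gas phase and the energies are given in electronic energy, unless something else is named; a barrier is counted from the minimum at the reactant end of the path. The two ends of the path are separated by a reaction energy of 10.8 kcal/mol in electronic energy between the minima at the two ends of the path at ωB97M-V/def2-TZVP//B3LYP-D3(BJ)/def2-SVP in the gas phase. At this level, the reaction is more uphill than the nearly even trade of bonds that the forecaster expected. The geometry method itself yields a barrier of 70.8 kcal/mol in electronic energy above the minimum at the reactant end of the path at B3LYP-D3(BJ)/def2-SVP in the gas phase. A second functional on the same geometries returns a barrier of 79.2 kcal/mol in electronic energy above the minimum at the reactant end of the path at M06-2X/def2-TZVP//B3LYP-D3(BJ)/def2-SVP in the gas phase. The reference functional arrives at a barrier of 76.7 kcal/mol in electronic energy above the minimum at the reactant end of the path at ωB97M-V/def2-TZVP//B3LYP-D3(BJ)/def2-SVP in the gas phase. The blind forecast of 52.0 kcal/mol for the barrier in electronic energy above the minimum at the reactant end of the path at ωB97M-V/def2-TZVP//B3LYP-D3(BJ)/def2-SVP in the gas phase lies 24.7 kcal/mol under the calculated value.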